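What does this step do to its atoms, and what can the count of molecules tell me about it?

Start from the groups at the reacting atoms, which the drawing itself gives: `N#C[C:5]([CH:6]=[CH2:4])=[CH2:9].c1csc([CH:7]=[O:3])c1>>N#C[C:5]1=[CH:6][CH2:4][C@@H:7](c2cccs2)[O:3][CH2:9]1`. The step drawn here, read from left to right, is a hetero-Diels-Alder reaction of a diene with a heterodienophile.

On the left stand two molecules. The diene is a chain of four carbons, C9, C5, C6 and C4, with a methylene end at C9 and another at C4. A cyano group sits on C5, the inner carbon next to C9, and C6 bears a hydrogen. The other molecule is an aldehyde on a thiophene ring: the ring carbon next to sulfur bears C7, and C7 is double-bonded to O3. On the right stands one molecule, built on a six-membered ring of five carbons and one oxygen. Two bonds are new there. C4-C7 forms between one methylene end and the aldehyde carbon, and C9-O3 forms between the other methylene end and the aldehyde oxygen. No pair of atoms loses its bond altogether in the drawing. C7-O3 drops to a single bond, as do C4-C6 and C5-C9, and C5-C6 rises to a double bond inside the new ring. C7 is a stereocentre in the product as drawn.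

Throughout this class two molecules become one; the two reaction energies told here are taken between the separate, relaxed molecules of the two sides, as the product side's energy less the reactant side's; a single level serves throughout, B3LYP-D3(BJ)/def2-SVP in the gas phase, for geometries and harmonic frequencies too; each species counts as an ideal gas at 1 atm, 298.15 K. In electronic energy the reaction energy is -22.7 kcal/mol, in free energy -4.5 kcal/mol: this step's correction comes to +18.2 kcal/mol. By itself the entropy term is +14.4 kcal/mol: of two molecules' translation and rotation only one molecule's is left in the product; beside the entropy term stands +3.8 kcal/mol of zero-point energy and thermal enthalpy. For the 22,021 computed steps of whatever class in which two molecules become one, the largest with 28 non-hydrogen atoms, around a median of +18.1 kcal/mol, four in five of the corrections lie from +16.1 kcal/mol to +19.7 kcal/mol; for a step whose class is not counted, that gives: electronic reaction energy plus 18.1 kcal/mol, margin 2.0 kcal/mol. That margin comes from the classes counted, most of them cycloadditions, and does not hold for every class: many steps that join two molecules add only about 15 kcal/mol. For the 648 steps counted in this class alone the correction has a median of +18.7 kcal/mol and spans +17.1 kcal/mol to +19.4 kcal/mol in four cases of five; the step told here stands inside that range. For a further step of the class: add 18.7 kcal/mol to its electronic reaction energy to obtain the one in free energy; margin 1.6 kcal/mol, as far as that range reaches from the median; the two margins come from how far the corrections scatter; the error of the level itself is in neither. On this step the coarser rule gives -4.6 kcal/mol against -4.5 kcal/mol computed: 0.1 kcal/mol apart, inside the coarser rule's margin of 2.0 kcal/mol. By the class's rule the estimate is -22.7 kcal/mol plus 18.7 kcal/mol, or -4.0 kcal/mol: a gap of 0.5 kcal/mol to the computed -4.5 kcal/mol, inside that rule's margin of 1.6 kcal/mol; of the two the rule by the count of molecules lands nearer.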